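`Br/[CH:8]=[CH:9]/[CH2:3][B:5]1OCCO1`

I start with what is drawn and take it one atom at a time. A bromine sits on C8. C8 is double-bonded to C9. C9 is joined to C3, a methylene end. C3 carries B5, and B5 stands in a ring with two oxygens on it. The reaction is `Br/[CH:8]=[CH:9]/[CH2:3][B:5]1OCCO1>>Br[C@@H:8]([CH:9]=[CH2:3])[B:5]1OCCO1`. The step drawn here, read from left to right, is a 1,3-borotropic shift of an allylboron compound. On the right of the arrow, C8 carries both the bromine and B5. I read off the changes. B5-C8 forms. B5-C3 breaks. C3-C9 rises to a double bond, and C9-C8 drops to a single bond.

What would a forecaster make of these structures? The forecaster reasoned that the empty orbital on boron could lean over the pi bond and take electron density from C8 as the bond to C3 loosened. It pictured one puckered arrangement in which B5 would bridge C3 and C8. The forecaster expected one transition state and one smooth stage since nothing would leave and nothing would arrive. It reasoned that the bond growing to C8 would weaken the bond to C3 and that the reverse would apply too. Neither bond should run ahead, and the two should change together. The forecaster argued that the two oxygens would blunt the acidity of boron. It argued that the bromine on C8 would work against the forming bond. Both effects were expected to make the climb harder. The transition state should sit near the middle of the path.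

Now I follow the path myself. I fix my terms here: energies are given in electronic energy at B3LYP-D3(BJ)/def2-SVP in the gas phase, unless something else is named, and a barrier is counted from the minimum at the reactant end of the path. By bond order is meant the Wiberg bond order in the IAO basis, by charge the IAO charge. I keep my eyes on B5-C8 and B5-C3. At 1% of the stretch of the path in which the bonds change the electronic energy at B3LYP-D3(BJ)/def2-SVP in the gas phase is 19.2 kcal/mol above the minimum at the reactant end of the path, with B5-C8 at 2.49 Å (bond order 0.08), B5-C3 at 1.57 Å (0.92).

Where does the transition state lie? The transition state comes at 48% of the stretch of the path in which the bonds change. The blind forecast that the transition state would be central holds: judged by how far the bond changes have come at the transition state, 53% on average (under 40% early, over 60% late), the transition state is central; the per cent of the stretch says where it lies on the way, which is another measure.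

What of the sequence at B5? B5-C8 reaches half of its change at 46% of the stretch of the path in which the bonds change, and B5-C3 reaches half of its change at 47% of that stretch. At the transition state, B5-C8 and B5-C3 are about equally far along. The blind forecast that the two bonds would change together along the path is left without a verdict here.

How high is the climb? The calculation gives a barrier in electronic energy above the minimum at the reactant end of the path at ωB97M-V/def2-TZVP//B3LYP-D3(BJ)/def2-SVP in the gas phase that comes to 43.3 kcal/mol. On the path itself I get a barrier in electronic energy above the minimum at the reactant end of the path at B3LYP-D3(BJ)/def2-SVP in the gas phase that comes to 44.8 kcal/mol. The blind forecast of 32.0 kcal/mol for the barrier in electronic energy above the minimum at the reactant end of the path at B3LYP-D3(BJ)/def2-SVP in the gas phase lies 12.8 kcal/mol under the calculated value.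

Now the shape of the climb. The blind forecast that the path would run in one stage holds: along the path the bonds change in one stage.

I go back to the same two boron bonds, B5-C3 and B5-C8. At 99% of the stretch of the path in which the bonds change the electronic energy at B3LYP-D3(BJ)/def2-SVP in the gas phase is 20.7 kcal/mol above the minimum at the reactant end of the path, with B5-C8 at 1.56 Å (bond order 0.90), B5-C3 at 2.56 Å (0.07). The point at 99% of that stretch is not the path's end: its energy stands 21.1 kcal/mol above the minimum at the product end of the path. The step has a reaction energy in electronic energy between the minima at the two ends of the path at B3LYP-D3(BJ)/def2-SVP in the gas phase that comes to -0.4 kcal/mol.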